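`Fc1c(F)c(F)c([C:3]2=[CH:6][CH2:4][C:8](=[O:5])[CH2:7]2)c(F)c1F`

C4-C8 and C7-C8 are the two bonds that have to break in `Fc1c(F)c(F)c([C:3]2=[CH:6][CH2:4][C:8](=[O:5])[CH2:7]2)c(F)c1F>>[O+:5]#[C-:8].Fc1c(F)c(F)c([C:3]([CH:6]=[CH2:4])=[CH2:7])c(F)c1F`.

As drawn, from left to right, this step is a cheletropic loss of carbon monoxide from a cyclic ketone to a diene.

The left side holds one molecule, `[O:5]=[C:8]1[CH2:4][CH:6]=[C:3](c2c(F)c(F)c(F)c(F)c2F)[CH2:7]1`, a five-membered carbocycle with one ketone group and one ring double bond. Its carbonyl carbon is C8, double-bonded to O5 and singly bonded to the methylene carbons C4 and C7, so both bonds that break meet at this one atom. The ring double bond is C6-C3. C6 carries one hydrogen, and C3 carries a benzene ring whose five other positions all bear fluorine. The right side holds two molecules. One is carbon monoxide, `[C-:8]#[O+:5]`, made up of C8 and O5 alone, with a formal negative charge on C8 and a formal positive charge on O5. C8-O5 rises to a triple bond. The other is `[CH2:4]=[CH:6][C:3](=[CH2:7])c1c(F)c(F)c(F)c(F)c1F`, an open-chain diene whose four-carbon backbone runs C7, C3, C6, C4, with C3 and C6 as its inner carbons and C4 and C7 as its methylene ends. The step joins no pair of atoms that stood apart in the reactant, and the new bonding lies in the backbone. C4-C6 rises to a double bond. C3-C7 rises to a double bond. C6-C3 drops to a single bond, and it now links the two double bonds of the diene.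

The geometries, the harmonic frequencies and the energies all come from one level, B3LYP-D3(BJ)/def2-SVP in the gas phase; a reaction energy here is the product side's energy less the reactant side's, taken between the separate, relaxed molecules of the two sides; throughout this class one molecule becomes two. This step's reaction energy is 31.3 kcal/mol in electronic energy and 27.3 kcal/mol with zero-point energy: a correction of -4.0 kcal/mol. The correction is a change in zero-point energy, the energy that every vibration keeps even at absolute zero: two molecules made from one have fewer vibrations together than the one had. Over 8,144 computed steps of every class in which one molecule becomes two (up to 24 non-hydrogen atoms), the middle one of the corrections is -3.8 kcal/mol; four in five stay between -5.0 kcal/mol and -2.4 kcal/mol; where no class is known, take 3.8 kcal/mol off the electronic reaction energy and keep a margin of 1.4 kcal/mol. Narrowed to this class (454 counted steps) the median correction is -4.1 kcal/mol and four in five fall between -4.3 kcal/mol and -3.8 kcal/mol; this step's own correction lies inside that range. To estimate the reaction energy with zero-point energy of a further step of this class, take 4.1 kcal/mol off its electronic reaction energy and allow 0.3 kcal/mol, that range's farthest reach from its median; neither margin says how accurate a reaction energy is at this level: each measures the spread of the correction. On this step, by the count of molecules alone, 31.3 kcal/mol less 3.8 kcal/mol gives 27.5 kcal/mol, 0.2 kcal/mol from the computed 27.3 kcal/mol: inside the count's margin of 1.4 kcal/mol. By the class's median, 31.3 kcal/mol less 4.1 kcal/mol, the estimate for this step is 27.2 kcal/mol: a gap of 0.1 kcal/mol to the computed 27.3 kcal/mol, inside the class's margin of 0.3 kcal/mol; of the two the class's rule lands nearer. With the geometries unchanged, a better level, ωB97M-V/def2-TZVP, gives this step an electronic reaction energy of +25.2 kcal/mol.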